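A cyclobutyl group on an alkene carbon and two ring methylenes, one on sulfur and one on oxygen, stand out in `O=[S@:3]1[CH2:4][C:1](C2CCC2)=[CH:8][CH2:6][O:7]1>>O=[S:3]=[O:7].C1CC([C:1](=[CH2:4])[CH:8]=[CH2:6])C1`.

The step drawn here, read from left to right, is a retro-hetero-Diels-Alder loss of sulfur dioxide from a sultine to a diene.

The sultine on the left is a six-membered ring of S3, C4, C1, C8, C6 and O7. Sulfur S3 carries a doubly bonded oxygen outside the ring, has a single bond to O7 inside it, and is drawn with a fixed configuration. C4 is a methylene joining S3 to C1. C1 bears the cyclobutyl group and no hydrogen, and it is double-bonded to C8, which bears one hydrogen. C6 is a methylene joining C8 to O7.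

Two molecules stand on the right. One is sulfur dioxide, made up of S3, O7 and the outer oxygen of the ring sulfur. The other is an open-chain diene running C4, C1, C8, C6, with the cyclobutyl group on C1 and methylene ends at C4 and C6.

Two bonds break: C4-S3 and C6-O7. No pair of atoms that stood apart in the ring ends up bonded. C4-C1 rises to a double bond. C8-C6 rises to a double bond. O7-S3 rises to a double bond. C1-C8 drops to a single bond.

One set of geometries, optimised at B3LYP-D3(BJ)/def2-SVP, serves both levels; all energies are electronic energies in the gas phase; a reaction energy is the difference between the separate, relaxed molecules of the two sides. At B3LYP/def2-SVP this step's reaction energy is 10.4 kcal/mol; at B3LYP-D3(BJ)/def2-SVP it is 16.7 kcal/mol; the shift is +6.3 kcal/mol. In this class, with 326 steps counted, the median shift is +7.7 kcal/mol, with eight of ten between +6.0 kcal/mol and +8.9 kcal/mol; among those counted, this step lies inside that span. For a further step in this class, add 7.7 kcal/mol to the value at B3LYP/def2-SVP, and the result estimates that step's reaction energy at B3LYP-D3(BJ)/def2-SVP, with a margin of 1.7 kcal/mol, as far as that span reaches from the median; that margin is on the change of level alone. Applied to this step, the rule turns 10.4 kcal/mol into 18.1 kcal/mol (plus 7.7 kcal/mol); at B3LYP-D3(BJ)/def2-SVP the calculation gives 16.7 kcal/mol; the difference, 1.4 kcal/mol, is inside the margin. The def2-SVP basis is too small for the bonds of oxidised sulfur. This step's reaction energy is better taken from ωB97M-V/def2-TZVP, which on the same geometries gives +10.4 kcal/mol.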